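`C[C@@H:1](C1OCCO1)[C:2](=O)[CH:5]=[N+:6]=[N-:8]`

C1 carries a methyl group, one hydrogen and a cyclic acetal, and it is bonded to the ketone carbon C2. That acetal ring has five atoms, two of them oxygen. On the other side of C2 sits C5, which holds one hydrogen and the diazo group, N6 and N8. The step as drawn: `C[C@@H:1](C1OCCO1)[C:2](=O)[CH:5]=[N+:6]=[N-:8]>>C[C@@H:1](C1OCCO1)[CH:5]=[C:2]=O.[N:6]#[N:8]`. As drawn, from left to right, this step is a Wolff rearrangement.

Left side, one molecule: the diazo ketone `C[C@H:1]([C:2](=O)[CH:5]=[N+:6]=[N-:8])C1OCCO1`, with a formal plus on N6 and a formal minus on N8. Right side, two molecules: the ketene `C[C@H:1]([CH:5]=[C:2]=O)C1OCCO1` and dinitrogen `[N:6]#[N:8]`. Bond bookkeeping: C1-C5 forms, C1-C2 breaks, C5-N6 breaks. C1 passes from C2 to C5. C2-C5 rises to a double bond. In the ketene, C2 has two partners, its oxygen and C5, with a double bond to each, and C5 holds C1, C2 and one hydrogen. N6-N8, drawn double in the diazo group, is a triple bond in dinitrogen, where N6 and N8 carry no formal charge.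

Reaction energies are differences between the separate, relaxed molecules of the two sides; one set of geometries, optimised at B3LYP-D3(BJ)/def2-SVP, serves both levels; all energies are electronic energies in the gas phase. At M06-2X/def2-TZVP this step's reaction energy is -33.5 kcal/mol; at ωB97M-V/def2-TZVP it is -35.0 kcal/mol, a shift of -1.5 kcal/mol. Within the class, over 110 counted steps, the same change of level shifts the reaction energy by -1.4 kcal/mol in the median, by -1.6 kcal/mol to -1.2 kcal/mol in eight of ten; this step, one of those counted, lies inside that span. Given a further step of the class, the reaction energy at ωB97M-V/def2-TZVP is estimated as the one at M06-2X/def2-TZVP less 1.4 kcal/mol; 0.2 kcal/mol is the margin, that span's farthest reach from its median; the margin is on the shift between the two levels alone, not on how accurate either level is. For this step the rule yields -33.5 kcal/mol less 1.4 kcal/mol, that is -34.9 kcal/mol; the value computed at ωB97M-V/def2-TZVP is -35.0 kcal/mol, a gap of 0.1 kcal/mol, inside the margin.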